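Look at the two partners, and keep the labels in view: `CC(C)CN=[C:3]=[N:4]C.[O:2]=[CH:9][OH:1]>>CC(C)C/N=[C:3](/[NH:4]C)[O:2][CH:9]=[O:1]`. On the left you have C3, the central carbon, with a double bond to N4 and a double bond to the other nitrogen. N4 carries a methyl group, and that other nitrogen carries an isobutyl group. On the right sits the acid: C9 carries one hydrogen, a double bond to O2 and a single bond to O1, and O1 carries H1.

What must change? Compare the two sides. H1 ends up on N4, so N4-H1 forms and O1-H1 breaks. O2 ends up on C3, so C3-O2 forms. That makes two bonds that form and one that breaks. Three further bonds differ as drawn: C9-O1 rises to a double bond, while O2-C9 and N4-C3 each drop to a single bond.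

As drawn, from left to right, this step is an addition of a carboxylic acid to a carbodiimide over a ring of six, giving the O-acylisourea.

You need two conventions for the numbers ahead. By bond order is meant the Wiberg bond order in the IAO basis. The level is B3LYP-D3(BJ)/def2-SVP in the gas phase, the energies are given in electronic energy and a barrier is counted from the complex of the two partners, unless something else is named.

Now walk the path from the reactant end, and keep your eye on N4-H1, C3-O2 and O1-H1. At 25% of the stretch of the path in which the bonds change, the electronic energy at B3LYP-D3(BJ)/def2-SVP in the gas phase is 9.9 kcal/mol above the complex of the two partners, with N4-H1 at 1.48 Å (bond order 0.26), C3-O2 at 2.30 Å (0.07), O1-H1 at 1.05 Å (0.60).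

Where does the transition state lie? The transition state lies at 40% of the stretch of the path in which the bonds change. How high does the path stand there? The climb comes out as a 14.7 kcal/mol barrier above the complex of the two partners, in electronic energy at B3LYP-D3(BJ)/def2-SVP in the gas phase. Beside it stands a 17.2 kcal/mol barrier above the complex of the two partners, in electronic energy at ωB97M-V/def2-TZVP//B3LYP-D3(BJ)/def2-SVP in the gas phase.

How far have the bonds come at that point, taken over all of them? Judged by how far the bond changes have come at the transition state, 51% on average (under 40% early, over 60% late), the transition state is central; the per cent of the stretch says where it lies on the way, which is another measure. Which of the two new bonds, N4-H1 or C3-O2, has come further there? At the transition state, N4-H1 is further along than C3-O2. And what about the bond that breaks, O1-H1, set beside N4-H1? At the transition state, O1-H1 and N4-H1 are about equally far along.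

Do the bonds change together or one after the other? Along the path O1-H1 and N4-H1 change together, and along the path N4-H1 changes before C3-O2. How do the three bonds line up along the stretch? N4-H1 has made half of its change by 35% of the stretch of the path in which the bonds change; O1-H1 has made half of its change by 34% of that stretch; C3-O2 has made half of its change by 64% of that stretch.

Now move on along the path. Look again at C3-O2, the bond from C3 to the acid, and at the two bonds around H1. At 74% of the stretch of the path in which the bonds change, the electronic energy at B3LYP-D3(BJ)/def2-SVP in the gas phase is 9.3 kcal/mol above the complex of the two partners, with N4-H1 at 1.03 Å (bond order 0.77), C3-O2 at 1.74 Å (0.56), O1-H1 at 1.67 Å (0.11).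

From the point at 74% of that stretch the energy has 14.3 kcal/mol yet to fall to the minimum at the product end of the path. The calculation gives a reaction energy that comes to -5.0 kcal/mol between the minima at the two ends of the path, in electronic energy at B3LYP-D3(BJ)/def2-SVP in the gas phase.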